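`C[C:9](=[O:1])[C@@H:2](c1ccncc1)[SiH3:8]>>C/[C:9]([O:1][SiH3:8])=[CH:2]\c1ccncc1`

`CC(C)C[C@@H:2]([C:9](C)=[O:1])[SiH3:8]>>CC(C)C/[CH:2]=[C:9](\C)[O:1][SiH3:8]`

One class holds both reactions shown: taken from left to right as drawn, either one is a 1,3-shift of a silyl group from carbon to oxygen.

The single change between the two structures is the group on C2: a 4-pyridyl ring in the 4-pyridyl member, an isobutyl group in the isobutyl member. The left-hand side of each reaction is a ketone with a silyl group on the carbon next to the carbonyl: C9 is double-bonded to O1 and carries a methyl group, and its neighbour C2 holds Si8, one hydrogen and the group that varies. The right-hand side is a silyl enol ether, with Si8 bonded to O1. For both reactions, the right-hand side has the new Si8-O1 bond, and the Si8-C2 bond is lost. C2-C9 rises to a double bond, and C9-O1 drops to a single bond. The changed group is bonded directly to C2 on both sides, so it stands on an atom whose bonds change, and C9 is its next neighbour along the reacting chain. In the 4-pyridyl member the link to C2 runs through a ring carbon opposite the ring nitrogen; in the isobutyl member it runs through the methylene carbon of the chain.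

Lower means more negative or less positive, and a lower member is named only where the two differ by more than 1.0 kcal/mol; the level B3LYP-D3(BJ)/def2-SVP and electronic energy are common to the four reaction energies; reactants and products keep their gas-phase structures, and the solvent model is applied to these in a single-point calculation; one definition serves both members: right-hand side less left-hand side, taken between the reactant and the product, each at its lowest located minimum.

The reaction energies in the gas phase are -8.5 kcal/mol (the 4-pyridyl member) and -6.5 kcal/mol (the isobutyl member); the 4-pyridyl member's reaction energy is the lower of the two, by 2.0 kcal/mol.

Taken in a conductor-like polarizable continuum model of toluene, the reaction energy is -7.4 kcal/mol in the 4-pyridyl member's case and -5.0 kcal/mol in the isobutyl member's; the two differ by 2.4 kcal/mol, with the 4-pyridyl member the lower.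

Subtracting the 4-pyridyl member's reaction energy from the isobutyl member's gives the energy of a formal exchange: the isobutyl member's reaction forwards, the 4-pyridyl member's backwards.

The shifts from the gas phase to the conductor-like model of toluene are +1.1 kcal/mol (the 4-pyridyl member) and +1.5 kcal/mol (the isobutyl member); with its sign, the difference is +2.0 kcal/mol before and +2.4 kcal/mol after the change, 0.4 kcal/mol apart.

The count for this class covers 196 pairs built from 185 reactions: 0.2 kcal/mol is the median size of a difference's change, 1.0 kcal/mol that of a reaction energy's shift; in eight pairs out of ten the change is 0.4 kcal/mol or less; a lower member is named in the gas phase in 145 pairs; in the conductor-like model of toluene that member stays lower in 143, gives way in none, and the call is too close in 2; that count includes this pair.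

Given a further pair from this class, estimate the difference in the conductor-like model of toluene by the one in the gas phase; eight times out of ten the two lie within 0.4 kcal/mol; the ranking is kept in 143 of 145 ranked pairs; for a single reaction energy the median shift is 1.0 kcal/mol, two times the difference's 0.2 kcal/mol or more; the 0.4 kcal/mol reflects how the differences scatter, not how accurate the continuum model is.

Held against that rule, this pair's difference changes by 0.4 kcal/mol, within the rule's 0.4 kcal/mol; in the gas phase as in the conductor-like model of toluene, the lower reaction energy belongs to the 4-pyridyl member.

How often such an estimate holds was counted on some computed cases of the class; for further cases it may hold less often.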